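`COC(=O)[C:1]1=[C:8](OC)[N:6](C)[C:2](=[O:10])[C:5]1=[O:7]>>COC(=O)[C:1](/[C:8](OC)=[N:6]/C)=[C:5]=[O:7].[C-:2]#[O+:10]`

`COC(=O)[C:1]1=[C:8](Cl)[N:6](C)[C:2](=[O:10])[C:5]1=[O:7]>>COC(=O)[C:1](/[C:8](Cl)=[N:6]/C)=[C:5]=[O:7].[C-:2]#[O+:10]`

Each of the two reactions drawn here, read from left to right, is a loss of carbon monoxide from a pyrrole-2,3-dione to an imidoylketene.

Same in both: the ring, the ester and every bond change. Each reactant is a five-membered ring of one nitrogen and four carbons, and two of those carbons, side by side, are carbonyl carbons. Going round the ring: C1, C8, N6, C2, C5, then back to C1. C1 carries a methyl ester group, N6 a methyl group, C2 the carbonyl oxygen O10 and C5 the carbonyl oxygen O7, and a double bond joins C1 to C8. Two bonds break in both reactions: N6-C2 and C2-C5. This opens the ring and frees C2 with O10 as carbon monoxide. In the same step N6-C8 rises to a double bond, C5-C1 rises to a double bond, C2-O10 rises to a triple bond and C1-C8 drops to a single bond. One thing differs, the group on C8: a methoxy group in the methoxy member, a chloro group in the chloro member. It sits directly on C8, an atom whose bonds to N6 and C1 both change order, and one atom away from the breaking N6-C2 bond. Each member gives carbon monoxide plus an open-chain imidoylketene: C1 is doubly bonded to C5, C5 to O7, and C8, still bearing its group, is doubly bonded to N6.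

Which barrier is the lower is said only for gaps over 1.0 kcal/mol; a barrier means, for both members, the height above the reactant at its lowest located minimum; no structure is optimised anew in the solvent model: the geometries are the gas-phase ones; electronic energy and the level B3LYP-D3(BJ)/def2-SVP hold for every barrier here.

The methoxy member's barrier stands at 46.6 kcal/mol and the chloro member's at 41.3 kcal/mol in the gas phase; between the two lies a gap of 5.3 kcal/mol, the chloro member being the lower.

In a conductor-like polarizable continuum model of acetonitrile the barrier is 52.5 kcal/mol for the methoxy member and 46.5 kcal/mol for the chloro member: the chloro member has the lower one, by 6.0 kcal/mol.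

Set against the gas phase, the conductor-like model of acetonitrile moves the methoxy member's barrier by +5.9 kcal/mol and the chloro member's by +5.2 kcal/mol; taken as the chloro member's barrier less the methoxy member's, the gap is -5.3 kcal/mol in the gas phase and -6.0 kcal/mol in the conductor-like model of acetonitrile, a move of 0.7 kcal/mol.

Across 202 counted pairs of 139 reactions in this class, the median size of a barrier's move is 5.0 kcal/mol, that of a gap's move 0.7 kcal/mol; 1.6 kcal/mol or less holds for eight of ten gaps; of the 139 pairs whose gap is called in the gas phase, the order is kept in the conductor-like model of acetonitrile by 125, turned round by none and too close to call for 14; the count holds this pair too.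

For a further pair of this class, the gap in the conductor-like model of acetonitrile is usually found within 1.6 kcal/mol of the gap in the gas phase; against a gap's 0.7 kcal/mol, a barrier's own median move is 5.0 kcal/mol: twice as much or more; these numbers leave aside how near the continuum model comes to the truth.

Worked on this pair: a move of 0.7 kcal/mol, within the 1.6 kcal/mol that eight of ten keep; the order of the two holds, with the chloro member the lower in the gas phase as in the conductor-like model of acetonitrile.

How often such an estimate holds was counted on some computed cases of the class; for further cases it may hold less often.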